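What barrier does the step `C[S@:7](=[O:5])[C:2](C)(CCC1CC1)[CH3:9]>>C[S:7][OH:5].C[C:2](CCC1CC1)=[CH2:9]` have, and what does its transition state look like?

On seeing the structures the forecaster pictured one cyclic transition state in which O5 would take H9 from C9 while C2-S7 would break. As drawn, from left to right, this step is a sulfoxide syn elimination.

The drawing gives the frame for that picture. C2 is bonded to S7, to C9, to a methyl group and to a two-carbon chain that ends in a cyclopropyl ring. S7 carries O5 and a methyl group besides C2. H9 is one of the hydrogens of the methyl carbon C9. H9-O5 forms. H9-C9 and C2-S7 break. C9-C2 rises to a double bond, and S7-O5 drops to a single bond. The products are `CSO` and the alkene `C=C(C)CCC1CC1`.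

The forecaster reasoned that the tertiary centre at C2 would weaken C2-S7 and that the barrier would come down with it. The forecaster thought that a hydrogen on a methyl carbon would not be especially easy to transfer, and it reasoned that O5 would still be a reasonable internal base. The forecaster concluded that the barrier should stay somewhat lowered by the tertiary centre. For the geometry, H9 was expected to stand roughly midway between C9 and O5, with H9-C9 clearly stretched. The forecaster reasoned that the weak C2-S7 bond would stretch considerably beyond its reactant value. The forecaster argued that the products should not be much more stable than the reactant, and it assumed that the changing bonds would have progressed substantially. The forecaster concluded that the transition state would be central.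

The calculation locates a saddle point with a single imaginary frequency of 1011i cm-1, and the path runs in one stage. Within that mode, H9-O5 makes up 53% of the stretching of the three forming and breaking bonds in the imaginary mode and H9-C9 makes up 46% of the stretching of the three forming and breaking bonds in the imaginary mode. C2-S7 makes up 1% of the stretching of the three forming and breaking bonds in the imaginary mode.

The carbon-hydrogen bond begins with H9-C9 at 1.10 Å at the reactant end of the path. The optimised saddle point has H9-C9 at 1.32 Å at the transition state, and the forecast of 1.35 Å for H9-C9 came out 0.03 Å too long, which counts as a hit. On the oxygen side of the hydrogen stands H9-O5 at 1.30 Å, and the path ends with H9-O5 at 0.98 Å at the product end of the path. The carbon-sulfur bond begins with C2-S7 at 1.91 Å at the reactant end of the path, and the saddle point has C2-S7 at 2.51 Å at the transition state; the forecast of 2.35 Å for C2-S7 came out 0.16 Å too short. The four atoms of the hydrogen transfer and the sulfur departure define an angle H9-C9-C2-S7 of 5° at the transition state.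

For how far the bonds have come, by bond order is meant the Wiberg bond order in the IAO basis, by charge the IAO charge, at B3LYP-D3(BJ)/def2-SVP. The saddle point shows an H9-O5 bond order of 0.39 at the transition state, an H9-C9 bond order of 0.50 and a C2-S7 bond order of 0.35. The link between the alkene carbons shows a C9-C2 bond order of 1.34. H9-O5 stands at 47% of its change in bond order, and H9-C9 stands at 49% of its change in bond order. H9-C9 and H9-O5 are about equally far along at the transition state, and along the path H9-C9 and H9-O5 change together. C2-S7 stands at 57% of its change in bond order at the transition state. The three forming and breaking bonds have made 51% of their change in bond order on average. The structure has a synchronicity of 0.94 at the transition state. On the look of the transition state, the blind forecast that the transition state would be central holds: the saddle point is central.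

The atoms also carry charges at both points. Sulfur shows a charge of 1.00 e on S7 at the reactant end of the path and then a charge of 0.58 e on S7 at the transition state. The oxygen shows a charge of -0.88 e on O5 at the reactant end of the path and then a charge of -0.70 e on O5 at the transition state. The moving hydrogen shows a charge of 0.15 e on H9 at the reactant end of the path and then a charge of 0.23 e on H9 at the transition state.

The energies remain. For these, what follows is free energy (low modes after Grimme, 1 atm) at ωB97M-V/def2-TZVP on geometries from B3LYP-D3(BJ)/def2-SVP in the gas phase, with each barrier counted from the minimum at the reactant end of the path, wherever nothing else is named. The step as a whole has a reaction energy that comes to 8.1 kcal/mol in free energy (low modes after Grimme, 1 atm) between the minima at the two ends of the path at ωB97M-V/def2-TZVP//B3LYP-D3(BJ)/def2-SVP in the gas phase. The climb to the saddle point is a barrier that comes to 30.5 kcal/mol in free energy (low modes after Grimme, 1 atm) above the minimum at the reactant end of the path at ωB97M-V/def2-TZVP//B3LYP-D3(BJ)/def2-SVP in the gas phase. The blind forecast of 25.0 kcal/mol for the barrier in free energy (low modes after Grimme, 1 atm) above the minimum at the reactant end of the path at ωB97M-V/def2-TZVP//B3LYP-D3(BJ)/def2-SVP in the gas phase came out 5.5 kcal/mol too low.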